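`COC(=O)CC1(C)C[C:3](=[O+:7][O-:4])C1`

What sits on the reacting carbon, C3? Two ring methylene groups and an oxygen, O7, with no hydrogen on C3, and O7 in turn carries a further oxygen, O4, as you can read from the reaction as drawn: `COC(=O)CC1(C)C[C:3](=[O+:7][O-:4])C1>>COC(=O)CC1(C)C[C:3]2(C1)[O:7][O:4]2`. The step drawn here, read from left to right, is a closure of a carbonyl oxide to a dioxirane. On the left you have a four-membered carbon ring. C3 is one corner of it, doubly bonded to O7, which bears a formal positive charge, while O4 bears a formal negative charge. Across the ring from C3 stands a carbon with two substituents: a methyl group and a methylene group leading to a methyl ester. What do you find on the right? A neutral spiro compound, the dioxirane: C3, O7 and O4 make a three-membered ring, and C3 is the one atom it shares with the four-membered ring. Which bonds change? C3-O4 forms, and it is the one new bond. C3-O7 drops to a single bond. No bond breaks, and the two formal charges are gone. The two levels differ in how the energy is computed, not in the structures: the geometries are those of B3LYP-D3(BJ)/def2-SVP; the energies are electronic, in the gas phase; reaction energies are differences between the reactant and the product, each at its lowest located minimum. From M06-2X/def2-TZVP to ωB97M-V/def2-TZVP this step's reaction energy goes from -25.6 kcal/mol to -24.6 kcal/mol: a shift of +1.0 kcal/mol. Over 32 counted steps of this class, the shift has its median at +1.3 kcal/mol; +1.0 kcal/mol to +1.4 kcal/mol holds eight of ten; this step, not one of those counted, lies at the lower end of that span. For a further step of this class, the estimate of the reaction energy at ωB97M-V/def2-TZVP is the value at M06-2X/def2-TZVP plus 1.3 kcal/mol, give or take 0.3 kcal/mol (how far that span reaches from its median); what the margin covers is the shift's spread among the counted steps, not the error of either level. This step by the rule: -25.6 kcal/mol plus 1.3 kcal/mol comes to -24.3 kcal/mol; the calculation at ωB97M-V/def2-TZVP has -24.6 kcal/mol, 0.3 kcal/mol away, inside the margin; the rule aside, 1.0 kcal/mol separates the value at M06-2X/def2-TZVP from the value at ωB97M-V/def2-TZVP.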